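In `C[CH2:6][OH:5].C/[N:1]=[CH:4]/C1CCC1>>C[CH:6]=[O:5].C[NH:1][CH2:4]C1CCC1`, a methyl group sits on C6, which also bears O5 and H6, and O5 carries H5. In the second reactant a methyl group sits on N1 and a cyclobutyl ring on C4, with N1 and C4 joined by a double bond. As drawn, from left to right, this step is an uncatalysed transfer of two hydrogens from an alcohol to an imine. Two bonds form, H6-C4 and H5-N1, and two break, H6-C6 and O5-H5. C6-O5 rises to a double bond and C4-N1 drops to a single bond.

What should these groups do? The forecaster judged the cyclobutyl ring on C4 to be a simple alkyl substituent with little effect on the developing charges. The forecaster reasoned that no group here gave strong electronic stabilization to a polarized transition state. It expected the high barrier of a plain neutral hydride shift between an alcohol and an imine. The forecaster reasoned that H6-C6 would loosen before H6-C4 had gained much. The reaction was thought to be roughly thermoneutral, so the transition state should lie near the middle of the path. Both transfers were thought to pass a single transition state, and the forecaster expected one continuous descent. Each of those expectations needs testing against numbers.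

From here on, energies are given in electronic energy at B3LYP-D3(BJ)/def2-SVP in the gas phase and a barrier is counted from the complex of the two partners, unless something else is named. Likewise, the charges are IAO charges and the bond orders are of Wiberg's kind, in the IAO basis.

Where do H5 and H6 stand on the climb, each between its two heavy atoms? At 26% of the stretch of the path in which the bonds change, the electronic energy at B3LYP-D3(BJ)/def2-SVP in the gas phase is 22.4 kcal/mol above the complex of the two partners, with H6-C4 at 1.72 Å (bond order 0.11), H5-N1 at 1.45 Å (0.24), H6-C6 at 1.13 Å (0.83), O5-H5 at 1.03 Å (0.64).

Where does the transition state lie? 46% of the stretch of the path in which the bonds change lies before the transition state. The blind forecast that the transition state would be central holds: at the transition state the four forming and breaking bonds stand, on average, at 51% of their change in bond order; under 40% counts as early and over 60% as late, so it is central; the per cent of the stretch measures something else, the place on the way. Concerning the shape of the profile, the blind forecast that the path would run in one stage holds: the path runs in one stage.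

How high does the transition state stand? The calculation offers a barrier of 37.3 kcal/mol at ωB97M-V/def2-TZVP//B3LYP-D3(BJ)/def2-SVP in the gas phase, in electronic energy, above the complex of the two partners. It also offers a barrier of 32.1 kcal/mol at B3LYP-D3(BJ)/def2-SVP in the gas phase, in electronic energy, above the complex of the two partners. The blind forecast of 40.0 kcal/mol for the barrier in electronic energy above the complex of the two partners at B3LYP-D3(BJ)/def2-SVP in the gas phase turned out 7.9 kcal/mol too high.

Do the two bonds to H6 change one after the other? H6-C6 reaches half of its change at 52% of the stretch of the path in which the bonds change, and H6-C4 reaches half of its change at 54% of that stretch. The blind forecast that H6-C6 would change before H6-C4 along the path stays open: the calculation does not settle it.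

And the two bonds to H5, do they keep pace with each other? O5-H5 reaches half of its change at 39% of the stretch of the path in which the bonds change, and H5-N1 reaches half of its change at 39% of that stretch.

Is H5-N1 level with H6-C4 at the saddle point? At the transition state, H5-N1 is further along than H6-C4.

Past the saddle point, what remains between H6 and C6, and between H5 and O5? At 76% of the stretch of the path in which the bonds change, the electronic energy at B3LYP-D3(BJ)/def2-SVP in the gas phase is 17.5 kcal/mol above the complex of the two partners, with H6-C4 at 1.15 Å (bond order 0.79), H5-N1 at 1.02 Å (0.81), H6-C6 at 1.72 Å (0.12), O5-H5 at 1.65 Å (0.09). The path goes on beyond the point at 76% of that stretch: the energy there is still 15.5 kcal/mol above the minimum at the product end of the path. The calculation gives a 2.0 kcal/mol reaction energy at B3LYP-D3(BJ)/def2-SVP in the gas phase, in electronic energy, between the minima at the two ends of the path.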